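`C[C:3](=[O:9])[C:5](C1OCCO1)=[C:6]=[O:10].[CH2:1]=[O:7]>>C[C:3]1=[C:5](C2OCCO2)[C:6](=[O:10])[O:7][CH2:1][O:9]1`

`C[C:3](=[O:9])[C:5](C1OCCO1)=[C:6]=[O:10].C[CH:1]=[O:7]>>C[C:3]1=[C:5](C2OCCO2)[C:6](=[O:10])[O:7][C@@H:1](C)[O:9]1`

The pair shown is made of two reactions of a single class: from left to right as drawn, a [4+2] cycloaddition of an alpha-oxoketene with a carbonyl compound to a 1,3-dioxin-4-one each time.

One swap separates the two drawings: a hydrogen on C1 in the hydrogen member is a methyl group in the methyl member. Left-hand side first. Both members start from the same alpha-oxoketene: C3 carries a methyl group and is double-bonded to O9, C5 is double-bonded to C6 and bears a dioxolane ring, and C6 is double-bonded to O10. Its reaction partner is formaldehyde in the hydrogen member and acetaldehyde in the methyl member, with C1 double-bonded to O7 in each. Right-hand side: one molecule per member, with a new six-membered ring running O9, C3, C5, C6, O7, C1. Same bond changes in both members. O9-C1 forms and C6-O7 forms. Nothing is cut apart completely, but three double bonds are gone: O9-C3 drops to a single bond, C5-C6 drops to a single bond, and C1-O7 drops to a single bond. C3-C5 rises to a double bond. The changed group sits directly on C1 on both sides, so it is on an atom whose bonds change: the carbonyl carbon on the left, the ring carbon between O7 and O9 on the right.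

The structures of reactants and products were optimised once, in the gas phase, and both media use them; two reaction energies within 1.0 kcal/mol of each other are too close to call; otherwise the more negative one is named as the lower; the level B3LYP-D3(BJ)/def2-SVP and electronic energy are common to the four reaction energies; right-hand side less left-hand side, taken between the separate, relaxed molecules of the two sides: that is either member's reaction energy. The reaction energies in the gas phase are -37.0 kcal/mol (the hydrogen member) and -34.6 kcal/mol (the methyl member); the difference comes to 2.4 kcal/mol, and the lower value belongs to the hydrogen member. The hydrogen member's reaction energy in a conductor-like polarizable continuum model of acetonitrile amounts to -36.0 kcal/mol, the methyl member's to -32.8 kcal/mol; the two differ by 3.2 kcal/mol, with the hydrogen member the lower. On paper, the methyl member's reaction forwards and the hydrogen member's backwards add up to an exchange, whose energy is the methyl member's reaction energy less the hydrogen member's. The hydrogen member's reaction energy shifts by +1.0 kcal/mol between the gas phase and the conductor-like model of acetonitrile; the methyl member's shifts by +1.8 kcal/mol; the difference was +2.4 kcal/mol and becomes +3.2 kcal/mol: a change of 0.8 kcal/mol. The count for this class covers 824 pairs built from 468 reactions: a pair's difference changes by a median of 0.5 kcal/mol, against 1.7 kcal/mol for a reaction energy alone, both as sizes; in eight pairs out of ten the change is 1.1 kcal/mol or less; for the 551 pairs that can be ranked in the gas phase, the ranking in the conductor-like model of acetonitrile is the same in 502, reversed in 1 and too close to call in 48; that count includes this pair. If the pair is a new one of this class, carry the difference in the gas phase over unchanged; eight times out of ten the difference in the conductor-like model of acetonitrile lies within 1.1 kcal/mol of that; the ranking is kept in 502 of 551 ranked pairs; single reaction energies are shifted at least twice as much, 1.7 kcal/mol against 0.5 kcal/mol in the median; the counts compare one setting with the other and give no verdict on the continuum model. Carried over unchanged, this pair's difference would be off by 0.8 kcal/mol, within the 1.1 kcal/mol allowed; and the hydrogen member keeps the lower reaction energy from the gas phase to the conductor-like model of acetonitrile.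

How often such an estimate holds was counted on some computed cases of the class; for further cases it may hold less often.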